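Bonds first, for `CCOc1cc(C)[c:8]([N:4]=[N+:1]=[N-:9])[n:5]c1>>CCOc1cc(C)[c:8]2[n:5](c1)[n:9][n:1][n:4]2`: N5-N9 has to form, and the drawing marks no bond as breaking. The azide chain runs from N4 through N1 to the terminal N9. N4 sits on C8, and N5 is the ring nitrogen bonded to C8, so making N5-N9 closes a five-membered ring of C8, N4, N1, N9 and N5, fused to the six-membered ring. C8-N4 gains double-bond character. The ethoxy and methyl groups stay in place on the six-membered ring.

The step drawn here, read from left to right, is an azide-tetrazole ring closure.

The saddle point and the minima on both sides were optimised at B3LYP-D3(BJ)/def2-SVP in the gas phase, and every other level here is a single point on those geometries. Open questions for these notes: how high is the barrier at the geometry's own level, what does each other level give, and how far does each value sit from the geometry's own? Unless something else is named, barriers are counted from the reactant at its lowest located minimum and given in electronic energy, in the gas phase, at B3LYP-D3(BJ)/def2-SVP.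

Start at the level that found the structures, where the calculation gives a barrier that comes to 21.1 kcal/mol above the reactant at its lowest located minimum, in electronic energy at B3LYP-D3(BJ)/def2-SVP in the gas phase. Change the basis set alone, on those same geometries, and there stands a barrier that comes to 21.1 kcal/mol above the reactant at its lowest located minimum, in electronic energy at B3LYP-D3(BJ)/def2-TZVP//B3LYP-D3(BJ)/def2-SVP in the gas phase. Next in my list, the same geometries carry a barrier that comes to 20.7 kcal/mol above the reactant at its lowest located minimum, in electronic energy at PBE0-D3(BJ)/def2-TZVP//B3LYP-D3(BJ)/def2-SVP in the gas phase. After that comes a barrier that comes to 20.8 kcal/mol above the reactant at its lowest located minimum, in electronic energy at ωB97M-V/def2-TZVP//B3LYP-D3(BJ)/def2-SVP in the gas phase. The list closes with a barrier that comes to 22.3 kcal/mol above the reactant at its lowest located minimum, in electronic energy at ωB97X-D/def2-SVP//B3LYP-D3(BJ)/def2-SVP in the gas phase.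

Now the other end of the step: where does the closed ring stand relative to the open azide? The geometry's own level has a reaction energy that comes to -0.3 kcal/mol between the reactant and the product, each at its lowest located minimum, in electronic energy at B3LYP-D3(BJ)/def2-SVP in the gas phase. In the same order of levels, the next entry is a reaction energy that comes to -0.5 kcal/mol between the reactant and the product, each at its lowest located minimum, in electronic energy at B3LYP-D3(BJ)/def2-TZVP//B3LYP-D3(BJ)/def2-SVP in the gas phase. Then I note a reaction energy that comes to -6.2 kcal/mol between the reactant and the product, each at its lowest located minimum, in electronic energy at PBE0-D3(BJ)/def2-TZVP//B3LYP-D3(BJ)/def2-SVP in the gas phase. The entry after it is a reaction energy that comes to -6.7 kcal/mol between the reactant and the product, each at its lowest located minimum, in electronic energy at ωB97M-V/def2-TZVP//B3LYP-D3(BJ)/def2-SVP in the gas phase. Closing this list stands a reaction energy that comes to -4.8 kcal/mol between the reactant and the product, each at its lowest located minimum, in electronic energy at ωB97X-D/def2-SVP//B3LYP-D3(BJ)/def2-SVP in the gas phase.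

Back to the saddle point, for the shifts against the geometry's own level, in the same order. Taking the basis set alone, from B3LYP-D3(BJ)/def2-SVP to B3LYP-D3(BJ)/def2-TZVP//B3LYP-D3(BJ)/def2-SVP the barrier, counted from the reactant at its lowest located minimum, moves by 0.0 kcal/mol: the two values count as about the same; both barriers are in electronic energy in the gas phase. For the next entry, with B3LYP-D3(BJ)/def2-SVP as the reference, PBE0-D3(BJ)/def2-TZVP//B3LYP-D3(BJ)/def2-SVP moves the barrier, counted from the reactant at its lowest located minimum, by no more than 0.4 kcal/mol, in electronic energy in the gas phase: the two values count as about the same. Then, with B3LYP-D3(BJ)/def2-SVP as the reference, ωB97M-V/def2-TZVP//B3LYP-D3(BJ)/def2-SVP moves the barrier, counted from the reactant at its lowest located minimum, by no more than 0.3 kcal/mol, in electronic energy in the gas phase: the two values count as about the same. To close the notes on this step, with B3LYP-D3(BJ)/def2-SVP as the reference, ωB97X-D/def2-SVP//B3LYP-D3(BJ)/def2-SVP gives a barrier, counted from the reactant at its lowest located minimum, that is 1.2 kcal/mol higher, in electronic energy in the gas phase.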